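How does this sulfoxide come apart, and how high is the climb? Start from what the drawing shows: `COc1cccc([CH2:5][CH2:1][S@@:2](C)=[O:6])c1>>COc1cccc([CH:5]=[CH2:1])c1.C[S:2][OH:6]`. C5 carries the aryl ring, and that ring bears a methoxy group. C5 also carries H5, and it is joined to the methylene carbon C1. C1 is bonded to S2, which carries a methyl group and the oxygen O6. On the right of the arrow, the former H5 sits on O6, which stays on S2, while C5 and C1 stand in a new alkene.

So three bonds are marked. H5-O6 forms, H5-C5 breaks and C1-S2 breaks, and C5-C1 rises to a double bond while S2-O6 drops to a single bond. As drawn, from left to right, this step is a sulfoxide syn elimination. The charges are IAO charges and the bond orders are of Wiberg's kind, in the IAO basis, at B3LYP-D3(BJ)/def2-SVP.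

Now for what one could reason from the structures alone. The forecaster reasoned that the ring on C5 would weaken the H5-C5 bond. The forecaster expected conjugation with the ring to stabilize the new double bond. The forecaster assumed that the methoxy group would leave the ring acting as a plain phenyl ring. The forecaster concluded that the barrier should lie somewhat below that of a plain dialkyl sulfoxide. Turning to the geometry, the forecaster pictured C1-S2 as a long, soft bond. The forecaster reasoned that the sulfur lone pair and the basic oxygen would pull that bond out. It expected H5 to lie between C5 and O6. The forecaster concluded that C1-S2 would be further along than H5-C5 by fractional loss of bond order.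

Now the calculation. The path runs in one stage. The reactant end of the path has an H5-C5 distance of 1.10 Å at the reactant end of the path and a C1-S2 distance of 1.86 Å. The optimised saddle point has 1.27 Å for H5-O6 and 1.35 Å for H5-C5 and 2.34 Å for C1-S2 at the transition state. On H5-C5, the forecast of 1.35 Å for H5-C5 was exactly right, which counts as a hit. The forecast of 2.30 Å for C1-S2 was 0.04 Å too short, which counts as a hit.

What moves as the system crosses the saddle? The mode has a single imaginary frequency of 1185i cm-1. Of the stretching of the three forming and breaking bonds in the imaginary mode, H5-C5 makes up 49%, and of the stretching of the three forming and breaking bonds in the imaginary mode, C1-S2 makes up 0%.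

How far has each bond come? H5-O6 has made 50% of its change in bond order at the transition state, H5-C5 has made 52% of its change in bond order, and C1-S2 has made 46% of its change in bond order. H5-C5 and H5-O6 are about equally far along at the transition state. The bond order of H5-C5 at the transition state, 0.45, and that of C1-S2, 0.46, are about the same. The blind forecast that C1-S2 would be further along than H5-C5 at the transition state has the numbers leaning against it: the changes in bond order put H5-C5 ahead, though not by enough on every measure for a firm call. The carbon skeleton shows C5-C1 with a bond order of 1.33 at the transition state. This is a central transition state.

That leaves the height of the climb. Unless something else is named, an energy here is an electronic energy at ωB97M-V/def2-TZVP on geometries from B3LYP-D3(BJ)/def2-SVP in the gas phase, and a barrier is counted from the minimum at the reactant end of the path. This step needs a barrier of 34.1 kcal/mol in electronic energy above the minimum at the reactant end of the path at ωB97M-V/def2-TZVP//B3LYP-D3(BJ)/def2-SVP in the gas phase. The blind forecast of 27.0 kcal/mol for the barrier in electronic energy above the minimum at the reactant end of the path at ωB97M-V/def2-TZVP//B3LYP-D3(BJ)/def2-SVP in the gas phase was 7.1 kcal/mol too low.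

Where does the step end? The path closes with a reaction energy in electronic energy between the minima at the two ends of the path at ωB97M-V/def2-TZVP//B3LYP-D3(BJ)/def2-SVP in the gas phase that comes to 10.7 kcal/mol.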